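Study notes on one step: `CC(C)[C:4](C)=[C:2]=O.C1CC1[CH:6]=[O:1]>>CC(C)[C@@:4]1(C)[C:2](=O)[O:1][C@H:6]1C1CC1`. The groups at the reacting atoms can be read straight off that line: C4, the substituted end of the ketene, carries a methyl and an isopropyl group, and C6, the aldehyde carbon, carries a cyclopropyl group and a hydrogen. The step drawn here, read from left to right, is a [2+2] cycloaddition of a ketene with a carbonyl compound to a beta-lactone.

The left side is two separate molecules. One is the ketene, with C4 doubly bonded to C2 and C2 doubly bonded to its oxygen. The other is cyclopropanecarbaldehyde, where C6 is doubly bonded to O1. The right side is a single molecule, `CC(C)[C@@:4]1(C)[C:2](=O)[O:1][C@H:6]1C1CC1`, built on a four-membered lactone ring, and it holds every atom of both reactants. Two bonds are new on the product side. C4-C6 forms between the substituted ketene carbon and the aldehyde carbon, and C2-O1 forms between the ketene's carbonyl carbon and the aldehyde oxygen. What is gone is a double bond in each reactant: C4-C2 drops to a single bond, and C6-O1 drops to a single bond. O1 is now the ester oxygen of the lactone. C4 is a quaternary carbon in the product. C4 and C6 are both stereocentres there, each drawn with a defined configuration, and neither molecule on the left has a stereocentre.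

The class is one in which two molecules become one; the geometries, the harmonic frequencies and the energies all come from one level, B3LYP-D3(BJ)/def2-SVP in the gas phase; each reaction energy is the difference between the separate, relaxed molecules of the two sides: what the product side has, less what the reactant side has; free energies are for ideal gases at 298.15 K, each species at 1 atm. For this step the calculation gives a reaction energy of -31.4 kcal/mol in electronic energy and of -12.4 kcal/mol in free energy: its correction is +19.0 kcal/mol. By itself the entropy term is +15.7 kcal/mol: of two molecules' translation and rotation only one molecule's is left in the product; beside the entropy term stands +3.3 kcal/mol of zero-point energy and thermal enthalpy. Leaving the class aside and counting all 22,021 computed steps in which two molecules become one, none larger than 28 non-hydrogen atoms, the correction has a median of +18.1 kcal/mol, and four in five lie between +16.1 kcal/mol and +19.7 kcal/mol; so a step of no known class is estimated by its electronic reaction energy plus 18.1 kcal/mol, with 2.0 kcal/mol as the margin. The margin is too narrow for some kinds of joining, though, whose correction is only about 15 kcal/mol. Narrowed to this class (383 counted steps) the median correction is +18.2 kcal/mol and four in five fall between +17.1 kcal/mol and +19.0 kcal/mol; the step told here stands at the upper end of that range. Knowing the class sharpens the estimate: add 18.2 kcal/mol to the electronic reaction energy of a further step to reach the one in free energy, margin 1.1 kcal/mol, as far as that range reaches from the median; a margin here is on the correction alone, not on the reaction energy's own accuracy. On this step, by the count of molecules alone, -31.4 kcal/mol plus 18.1 kcal/mol gives -13.3 kcal/mol, 0.9 kcal/mol from the computed -12.4 kcal/mol: inside the count's margin of 2.0 kcal/mol. The class's rule yields -31.4 kcal/mol plus 18.2 kcal/mol, that is -13.2 kcal/mol, and leaves 0.8 kcal/mol to the computed -12.4 kcal/mol: inside the class's margin of 1.1 kcal/mol; here the class's rule comes nearer.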